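The forecaster could see the two structures, the bonds that change and what was asked. It could see no number of the calculation.

What is drawn? The reaction reads `C=CC[N:7]=[N+:9]=[N-:8].COC[C:1]#[CH:4]>>C=CC[n:7]1[n:9][n:8][c:1](COC)[cH:4]1`. As drawn, from left to right, this step is a 1,3-dipolar cycloaddition of an azide to an alkyne. Partner A is `C=CC[N:7]=[N+:9]=[N-:8]`, which bears N7, N8 and N9, and partner B is `[CH:4]#[C:1]COC`, which bears C1 and C4. In the first molecule three nitrogens stand in a row: N7 carries the allyl group, N9 sits in the middle and N8 is the terminal atom. In the second molecule C4 is the terminal alkyne carbon with its hydrogen, and C1 bears the ether arm. N7-C4 forms, and N8-C1 forms. The product holds a five-membered ring of three nitrogens and two carbons, with the allyl group and the ether arm still in place.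

How high should the barrier be? The forecaster reasoned that neither partner was strongly activated. It judged the allyl group to be a neutral alkyl substituent. It judged the ether arm to be only weakly withdrawing by induction. It expected the frontier orbital gap of an ordinary uncatalysed azide with a simple terminal alkyne. From that gap it guessed a figure for the barrier above the complex of the two partners.

How long should the two forming bonds be at the saddle point? The forecaster mistook N8 for the more nucleophilic end of the dipole, which in an azide is the substituted nitrogen, here N7. It thought that C1 would be slightly the more electrophilic carbon. The forecaster thought that the terminal carbon C4 would be easier to reach. It expected N7-C4 to be a little shorter than N8-C1 with both still long.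

Where on the path should the saddle point lie? The forecaster pictured both forming bonds stretched well beyond their final lengths. It assumed that the azide and the alkyne would have bent only moderately. It concluded that the transition state would be central.

Now the calculation, and the energies come first. For all of them, the level is ωB97M-V/def2-TZVP//B3LYP-D3(BJ)/def2-SVP in the gas phase, the energies are given in electronic energy and a barrier is counted from the complex of the two partners, unless something else is named. Two figures describe the climb. The first is a barrier that comes to 12.0 kcal/mol in electronic energy above the separated molecules at B3LYP-D3(BJ)/def2-SVP in the gas phase. The second is a barrier that comes to 21.3 kcal/mol in electronic energy above the complex of the two partners at ωB97M-V/def2-TZVP//B3LYP-D3(BJ)/def2-SVP in the gas phase. The blind forecast of 20.0 kcal/mol for the barrier in electronic energy above the complex of the two partners at ωB97M-V/def2-TZVP//B3LYP-D3(BJ)/def2-SVP in the gas phase turned out 1.3 kcal/mol too low, which counts as a hit.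

What does each partner pay at the saddle point? The electronic distortion energy of partner B at B3LYP-D3(BJ)/def2-SVP in the gas phase, 6.9 kcal/mol, is smaller than that of partner A, 17.9 kcal/mol. Set against that stands an electronic interaction energy of -12.9 kcal/mol between the two distorted partners at the transition state at B3LYP-D3(BJ)/def2-SVP in the gas phase.

And the energy of the step from one end to the other? The computed value is a reaction energy that comes to -73.2 kcal/mol in electronic energy between the minima at the two ends of the path at ωB97M-V/def2-TZVP//B3LYP-D3(BJ)/def2-SVP in the gas phase.

What does the saddle point look like? It is a true saddle, with a single imaginary frequency of 400i cm-1. The optimised structure has an N7-C4 distance of 2.18 Å at the transition state. The forecast of 2.15 Å for N7-C4 turned out 0.03 Å too short, which counts as a hit. At the other carbon the structure has an N8-C1 distance of 2.20 Å. The forecast of 2.25 Å for N8-C1 turned out 0.05 Å too long, which counts as a hit. The finished ring has an N7-C4 distance of 1.36 Å at the product end of the path and an N8-C1 distance of 1.36 Å.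

Do the two new bonds move as one? For what comes next, bond orders are Wiberg bond orders in the IAO basis, at B3LYP-D3(BJ)/def2-SVP. The path runs in one stage, and along the path N7-C4 and N8-C1 change together. In the motion across the saddle, N7-C4 makes up 42% of the stretching of the two forming bonds in the imaginary mode, and N8-C1 makes up 58% of the stretching of the two forming bonds in the imaginary mode.

How far have the bonds come at the saddle point? The two new contacts stand at an N7-C4 bond order of 0.28 at the transition state and an N8-C1 bond order of 0.28. Inside the partners the structure keeps an N9-N8 bond order of 2.12 and a C4-C1 bond order of 2.54. Expressed as progress, N7-C4 has made 22% of its change in bond order, and N8-C1 has made 21% of its change in bond order. On average the two forming bonds stand at 21% of their change in bond order. The blind forecast that the transition state would be central does not hold: the transition state is early.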